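Let us begin with the bonds that have to be made and broken, and you have them here: `CC(C)(C)[C:3]1=[CH:10][CH:7]=[CH:9][CH2:6][S:1](=O)(=O)[CH2:5]1>>CC(C)(C)[C:3](/[CH:10]=[CH:7]\[CH:9]=[CH2:6])=[CH2:5].O=[S:1]=O`. C6-S1 breaks and C5-S1 breaks, two bonds to the same sulfur, S1, and the drawing shows no bond forming between atoms that were unbonded. The step drawn here, read from left to right, is a cheletropic loss of sulfur dioxide from a 2,7-dihydrothiepine 1,1-dioxide to a hexa-1,3,5-triene whose middle double bond is cis along the chain.

What do you have on the left? The reactant `CC(C)(C)[C:3]1=[CH:10][CH:7]=[CH:9][CH2:6][S:1](=O)(=O)[CH2:5]1` is a seven-membered ring, and you can walk round it by label: S1, C5, C3, C10, C7, C9, C6, and back to S1. S1 carries two oxygens, each doubly bonded, and they stay on it in the small molecule on the right, `O=S=O`.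

Which carbons let go of the sulfur? C5 and C6, both methylene carbons with two hydrogens each, one on either side of S1. What sits next to them? C5 has C3 as its neighbour, and C3 carries the tert-butyl group, the one group besides hydrogen on the carbons of the ring. C6 has C9 as its neighbour, and C9 carries a single hydrogen, as do C7 and C10. The two carbons bonded to sulfur are alike in themselves, then, and they part at the next atom: a tert-butyl group on one side, a hydrogen on the other.

Now the carbon skeleton. In the ring as drawn, the double bonds are C10-C3 and C9-C7, with the single bond C7-C10 between them. What happens to them on the right? C6-C9 rises to a double bond, C7-C10 rises to a double bond and C3-C5 rises to a double bond, while C9-C7 drops to a single bond and C10-C3 drops to a single bond. What you get is the open chain `[CH2:6]=[CH:9]/[CH:7]=[CH:10]\[C:3](=[CH2:5])C(C)(C)C`: C5, C3, C10, C7, C9 and C6 in a row, a methylene end at each terminus, three double bonds, and the tert-butyl group still on C3.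

The path was followed from the saddle point down to both ends, to the ring on one side and to the chain and the small molecule on the other. How far have C6-S1 and C5-S1 come at that saddle point, and where does this step stand among its like?

How far a bond has come means the share that it has made of its change in Wiberg bond order between the path's two ends; energies are electronic, at B3LYP-D3(BJ)/def2-SVP, in the gas phase, counted from the minimum at the reactant end of the path. The step has a barrier of 20.2 kcal/mol and a reaction energy of +12.8 kcal/mol. The saddle point in numbers: C6-S1 2.51 Å (bond order 0.21) and C5-S1 2.19 Å (bond order 0.38). There the two breaking bonds have come 63% of their way on the mean; in its class, 106 steps computed alike, the median is 64% and eight of ten lie between 59% and 67%: this step lies inside that span. Cut in two at their median reaction energy, +12.3 kcal/mol, these steps part so: the less uphill half has its saddle points at a median of 63%, the other half at 65%: 2 points apart, the less uphill half the less far along, but step by step the tie is weak (a correlation of +0.47 between reaction energy and progress; under +0.50): in this class the two halves do not part clearly; this step is of the more uphill half. Three classes computed alike, in the order of their median reaction energies, each with that median and with the median of how far the bonds have come at its saddle points: 376 steps of the kind a retro-Diels-Alder loss of dinitrogen from the bicyclic adduct of an azine and an alkene: -35.3 kcal/mol, 39%; 176 steps of the kind a 6 pi electrocyclic ring closure: -22.7 kcal/mol, 40%; this step's own class, 106 steps: +12.3 kcal/mol, 64%. In this step's class the bonds have come within 5 points of the class's median in eight of ten or more of the steps: so much to allow for on a next step of the class. With the geometries unchanged, a better level, ωB97M-V/def2-TZVP, gives this step a barrier of 37.3 kcal/mol and a reaction energy of +23.1 kcal/mol. At ωB97M-V/def2-TZVP the median reaction energy for this step's class would be about +22 kcal/mol in place of +12.3 kcal/mol.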